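`O[N:5]1C[CH:8]1[NH2:2]>>O[NH:5]C[C-:8]=[NH2+:2]` is the first reaction, and `C[C:4](=O)[CH2:12][C@:3]1(O)N[O:11]1>>C[C:4](=O)[O:11]N[C:3](O)=[CH2:12]` is the second reaction. Between the hydrogen shift that opens the aminoaziridine and the acetyl shift that opens the oxaziridine, which has the higher barrier in electronic energy, which has the higher barrier in free energy, and how does the gap between them change from the one kind of energy to the other?

The reactant of the first reaction is an aziridine, a three-membered ring of two carbons and one nitrogen. The ring nitrogen N5 carries a hydroxyl group. The ring carbon C8 carries the hydrogen H8 and an amino group, whose nitrogen is N2. The remaining ring atom is a methylene carbon, joined to both N5 and C8. Bonds to hydrogen stand on the methylene carbon, on the amino group, on C8 and on the hydroxyl oxygen. Two bonds break in this reaction. C8-H8 breaks, and H8 leaves the carbon. C8-N5 breaks, and the ring opens. One bond forms: N5-H8 forms, and H8 now stands on the ring nitrogen. C8-N2 rises to a double bond in the drawn product. What stands at the end is an open chain. The hydroxyl group stays on N5, the methylene carbon links N5 to C8, and C8 carries a formal negative charge. Its double-bond partner N2 keeps its hydrogens and bears a formal positive charge. Neither formal charge is there at the start. In this reaction, three of the four named atoms form a ring at the transition state, and a bond that changes lies outside it.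

The reactant of the second reaction is an oxaziridine, a three-membered ring of one carbon, one nitrogen and one oxygen. The ring carbon C3 carries a hydroxyl group and a methylene carbon, C12. The ring oxygen is O11, and the ring nitrogen, bonded to C3 and O11, carries a hydrogen. C12 is bonded to an acetyl group, whose carbonyl carbon C4 bears a methyl group. Bonds to hydrogen stand on the methyl group, on C12, on the hydroxyl oxygen and on the ring nitrogen. Two bonds break here as well. C12-C4 breaks, and the acetyl group leaves C12. C3-O11 breaks, and the ring opens, while the nitrogen-oxygen bond stays. One bond forms: C4-O11 forms, and the acetyl group ends on the oxygen. C3-C12 rises to a double bond. At the end stands an open chain with a terminal methylene group on C3, which still holds its hydroxyl group and its nitrogen. That nitrogen is bonded to O11, and O11 is bonded to the acetyl carbon C4. The drawn product carries no formal charge. The reacting atoms form a ring of four atoms at the transition state: C3, C12, C4 and O11.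

Read side by side, the two drawings share a scheme of change: a three-membered ring opens, a group moves from one atom to another, and a carbon ends with a double bond that it lacks at the start. They part in what moves. A lone hydrogen moves in the first reaction, and a whole acetyl group moves in the second. The atoms of the two rings differ too, and the first product alone carries formal charges. The hydrogen H8 travels between two ring atoms. The acetyl group starts on C12, outside the ring, and ends on the ring atom O11. Across the two drawings, one or more of the bonds that form or break in the first reaction end at a hydrogen atom, in the second reaction none does; both start from one molecule and end as one; the two are paired because their electronic barriers lie within 5.0 kcal/mol, their heavy atoms within three, they share no molecule and are not of one class.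

The level is ωB97M-V/def2-TZVP on geometries from B3LYP-D3(BJ)/def2-SVP in the gas phase throughout; each barrier is counted from the minimum at the reactant end of the path. Temperature 298.15 K; zero-point and thermal terms from a frequency calculation at B3LYP-D3(BJ)/def2-SVP. For the first reaction, in kcal/mol: 52.0 in electronic energy, 48.8 with zero-point energy, 48.8 as an enthalpy, 48.9 as a free energy (harmonic, 1 atm), 48.9 as a free energy (low modes after Grimme, 1 M). The barrier of the second reaction, kind by kind, in kcal/mol: 48.0 (electronic energy), 46.9 (with zero-point energy), 46.6 (enthalpy), 47.8 (free energy, harmonic, 1 atm), 47.5 (free energy, low modes after Grimme, 1 M). A move of the standard state from 1 atm to 1 M changes neither free-energy barrier: one species goes in and one saddle point comes out in each reaction. Apart from the standard state, the last step moves the first reaction's barrier by 0.0 and the second's by -0.3 kcal/mol: the low modes' treatment after Grimme.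

In electronic energy the first reaction's barrier is the higher by 4.0 kcal/mol, in free energy (low modes after Grimme, 1 M) by 1.4 kcal/mol: the gap has shrunk by 2.6 kcal/mol. Step by step, the first reaction's barrier less the second's changes by -2.1 with zero-point energy, by +0.3 on the way to enthalpy, by -1.1 on the way to free energy and by +0.3 kcal/mol in the last step; a plus raises the first reaction's barrier against the second's. The largest of the four parts is that of zero-point energy; in 74 of every 100 pairs of this kind (a hydrogen at the changing bonds in one reaction alone; both from one molecule to one) chosen as this one is, computed alike, in which one step leads at all, the same step leads. With zero-point energy the first reaction's barrier changes by -3.2 and the second reaction's by -1.1 kcal/mol: the lower step is the first reaction's. C8-H8 sits on the ring carbon that bears the amino group. The drawings show six bonds to hydrogen at the start of the first reaction and seven at the start of the second. The first reaction has six modes above 2,500 cm-1 in the reactant and five at the saddle point; the second has seven and seven; in both the first count equals the number of bonds to hydrogen atoms; C8-H8, the one bond to hydrogen that breaks in the first reaction, stands beside one such mode that is missing at its saddle point; the second reaction has no bond to hydrogen that breaks and keeps every such mode. The first reaction's zero-point step has -4.8 from the modes above 2,500 cm-1 and +1.6 kcal/mol from all other modes together, the second's +0.3 and -1.4 kcal/mol: the part of the modes above 2,500 cm-1 is the lower in the first reaction. In this pair, as in 79 of 100 of its kind, the lower zero-point step is that of the reaction with a hydrogen among the atoms whose bonds form or break; here every pair of the kind is counted, whichever step leads, and only the two zero-point steps are compared. The modes above 2,500 cm-1 are the stretches of the bonds to hydrogen; in the first reaction the hydrogen whose bond breaks has no such stretch at the saddle point, and that stretch's zero-point energy comes off the barrier; the modes above 2,500 cm-1 put 5.1 kcal/mol between the two zero-point steps, and all other modes together close 3.0 kcal/mol of that gap again.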